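What sits on the reacting atoms? The reaction as drawn is `CC(C)(C)[CH:6]=[N+:5]=[N-:1].N#C[C:4]#[C:9]C#N>>CC(C)(C)[C@H:6]1[N:5]=[N:1][C:9](C#N)=[C:4]1C#N`. In `CC(C)(C)[CH:6]=[N+:5]=[N-:1]` the carbon C6 carries one hydrogen and a tert-butyl group, and it is doubly bonded to N5. N5 bears a formal plus charge and is doubly bonded to the terminal nitrogen N1, which carries no substituent and bears a formal minus charge. In `N#C[C:4]#[C:9]C#N` the carbons C4 and C9 are joined by a triple bond, and each of them carries one cyano group.

Which new bonds does the drawn product hold? In `CC(C)(C)[C@H:6]1[N:5]=[N:1][C:9](C#N)=[C:4]1C#N` C6 is bonded to C4 and N1 is bonded to C9. Two bonds form, C6-C4 and N1-C9. The chain of C6, N5 and N1 now bridges the two alkyne carbons, so a five-membered ring closes, running C6, N5, N1, C9, C4.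

What becomes of the bonds already present? C6-N5 drops to a single bond. C4-C9 drops from a triple to a double bond. N5 and N1 are drawn doubly bonded on both sides of the arrow, and the product is drawn with no formal charges.

Where do the groups end up? The cyano groups stay on C4 and C9, which are now neighbours in the ring. These two carbons are equivalent in the alkyne, and in the product they differ: C4 is bonded to C6, and C9 is bonded to N1. C6 has become a saturated ring carbon with four different substituents: the hydrogen, the tert-butyl group, N5 and C4.

What shape does the step pass through? At the saddle point the reacting atoms form a ring of five atoms. How high is that saddle point?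

Energies are electronic, at B3LYP-D3(BJ)/def2-SVP; the barrier is counted from the complex of the two partners; each number in a solvent rests on single points at the gas-phase geometries and is set against the gas phase; 0.5 kcal/mol or less counts as about the same. The calculation finds a barrier of 9.0 kcal/mol in the gas phase.

Acetonitrile lowers the barrier by 3.3 kcal/mol in the conductor-like model and lowers it by 3.3 kcal/mol in SMD. Toluene lowers the barrier by 1.7 kcal/mol in the conductor-like model and lowers it by 1.4 kcal/mol in SMD. Of the two solvents in the conductor-like model, acetonitrile gives the lower barrier, by 1.6 kcal/mol.

Charges are IAO charges. The labelled atoms are C6, N5 and N1 of the diazo unit and C4 and C9 of the alkyne; C6-C4 and N1-C9 form between them, C6-N5 drops to a single bond, and C4-C9 drops from a triple to a double bond. Signs aside, the labelled atoms bear 0.15 e less charge at the transition state than at the reactant end of the path. Take 100 steps computed alike whose labelled atoms bear over 0.10 e less charge, signs aside, at the transition state: acetonitrile in the conductor-like model lowers the barrier in 31 of them, leaves it about the same in 36 and raises it in 33; this step is among the 31 with the lower barrier; in SMD acetonitrile lowers this step's barrier.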